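Start with what sits on the reacting atoms in `C/[N:7]=[N+:5](\C)[N-:3]c1ccccc1Cl.Br[C:1]#[CH:8]>>C[N:7]1[N:5](C)[N:3](c2ccccc2Cl)[C:1](Br)=[CH:8]1`. The step drawn here, read from left to right, is a 1,3-dipolar cycloaddition of an azimine to an alkyne. Take the azimine as a chain of three nitrogens, N7, N5 and N3. At one end, N7 carries a methyl group. The central atom, N5, carries a second methyl group and the formal positive charge. At the other end, N3 carries the formal negative charge and an ortho-chlorophenyl group, with the chlorine on the ring carbon next to the one bonded to N3. And the alkyne? Its two carbons differ: C1 carries a bromine atom, and C8 carries a hydrogen atom. Which end of the alkyne meets which end of the chain? As drawn, C8 meets N7, and C1 meets N3. N7-C8 forms and N3-C1 forms, and these two new bonds close a five-membered ring of three nitrogens and two carbons in the product. What becomes of the multiple bonds? N7-N5, double in the azimine, drops to a single bond. C8-C1, triple in the alkyne, is double in the product. And the formal charges? The product carries none, on N5 or on N3. In the product, N7 has three neighbours: its methyl carbon, N5 and C8. You count three at N3 as well: its ring carbon, N5 and C1. Barriers are told in electronic energy, at B3LYP-D3(BJ)/def2-SVP; a barrier is counted from the separated molecules; a solvent model enters by single points alone, on the geometries optimised in the gas phase. This step's barrier stands at 17.6 kcal/mol in a conductor-like polarizable continuum model of acetonitrile and at 16.7 kcal/mol in the SMD (solvation model based on density) continuum model of acetonitrile, a shift of -0.9 kcal/mol with the change of model. Among the steps counted for the class, 418 in all, the median shift of the barrier is -1.0 kcal/mol; eight of ten lie between -1.5 kcal/mol and -0.5 kcal/mol; this step belongs to those counted and lies within that span. If a further step of this class is in question, the barrier in the conductor-like model of acetonitrile less 1.0 kcal/mol serves as the estimate of the one in the SMD model of acetonitrile, plus or minus 0.5 kcal/mol (so far does the span reach from its median); the margin tells how well the one model's barrier can stand in for the other's, nothing on either model's accuracy. On the present step 17.6 kcal/mol less 1.0 kcal/mol comes out at 16.6 kcal/mol, beside 16.7 kcal/mol computed in the SMD model of acetonitrile, a distance of 0.1 kcal/mol, inside the margin; the barrier in the conductor-like model of acetonitrile, left as it is, lies 0.9 kcal/mol from the value computed in the SMD model of acetonitrile.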